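`CO[c:9]1[cH:7][cH:5]c(=O)o[cH:1]1.CO[C:2]#[CH:8]`

Both reactions start from the same ring, `CO[c:9]1[cH:7][cH:5]c(=O)o[cH:1]1`: six-membered, with a carbonyl carbon, a ring oxygen and a methoxy group on C9. Both also add a carbon-carbon triple bond across that ring, joining ring atoms C5 and C1 to the two triple-bond carbons, C2 and C8. For the methoxy member the whole change is drawn as `CO[c:9]1[cH:7][cH:5]c(=O)o[cH:1]1.CO[C:2]#[CH:8]>>CO[C:9]1=[CH:7][C@@H:5]2C(=O)O[C@H:1]1[CH:8]=[C:2]2OC`. Read along the labels: C5-C2 forms, C1-C8 forms, and the triple bond C2-C8 ends as a double bond. In the ring, C7-C9 rises to a double bond, while C5-C7 and C9-C1 each drop to a single bond. The carbonyl carbon and the ring oxygen end up as a bridge between C5 and C1.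

What differs is one group on the partner. The methoxy member uses `[CH:8]#[C:2]OC`, the methyl member `[CH:8]#[C:2]C`. That group sits on C2, itself a reacting atom: it takes up the new bond to C5. C8, the neighbour of C2, takes up the new bond to C1. Does swapping methyl for methoxy on that carbon move the barrier, and by how much? Does it touch the bond at C2, the bond at C8, or both?

Start with the energies. Barriers are counted from the separated molecules; unless something else is named they are given in electronic energy, in the gas phase, at ωB97M-V/def2-TZVP//B3LYP-D3(BJ)/def2-SVP. In the calculation, going from the methyl member to the methoxy member lowers the barrier in electronic energy above the separated molecules at ωB97M-V/def2-TZVP//B3LYP-D3(BJ)/def2-SVP in the gas phase by 1.3 kcal/mol, from 22.6 kcal/mol to 21.3 kcal/mol.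

Now look inside the two transition states, bond by bond. Bond orders are Wiberg bond orders in the IAO basis, at B3LYP-D3(BJ)/def2-SVP. The bond on the changed carbon comes up for a look: how long is C5-C2 in each? C5-C2 at the transition state of the methoxy member, 2.39 Å, is shorter than that bond at the transition state of the methyl member, 2.48 Å. How far has that bond come in bond order? The share of its change in bond order that C5-C2 has made at the transition state of the methyl member, 24%, and that at the transition state of the methoxy member, 23%, are about the same.

Then the neighbouring carbon: what does the optimised structure show for the bond at C8? C1-C8 at the transition state of the methyl member, 2.08 Å, is shorter than that bond at the transition state of the methoxy member, 2.20 Å. Its bond order tells its own part: the share of its change in bond order that C1-C8 has made at the transition state of the methoxy member, 33%, is smaller than that at the transition state of the methyl member, 41%.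

Now hold each member up alone and compare its two new bonds. By distance, C1-C8 at the transition state of the methyl member, 2.08 Å, is shorter than C5-C2, 2.48 Å, and C1-C8 at the transition state of the methoxy member, 2.20 Å, is shorter than C5-C2, 2.39 Å. In terms of bond order, at the transition state of the methyl member, C1-C8 is further along than C5-C2. As for the place along the path, the transition state is early in both members.

Where does each step end, once the new bonds are made? The reaction energy in electronic energy between the separate, relaxed molecules of the two sides at ωB97M-V/def2-TZVP//B3LYP-D3(BJ)/def2-SVP in the gas phase for the methyl member, -44.5 kcal/mol, is higher than that for the methoxy member, -56.7 kcal/mol.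

And the C1-C8 distance at the transition state, does it go with the barrier in this pair?

In this pair the lower barrier in electronic energy above the separated molecules at ωB97M-V/def2-TZVP//B3LYP-D3(BJ)/def2-SVP in the gas phase goes with the longer C1-C8 distance at the transition state.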